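What does it take to shift one hydrogen from the methyl carbon of `Cn1ccnc1` to the ring carbon that stands between the two nitrogens? The labelled drawing, `[CH3:7][n:8]1[cH:10][n:9][cH:4][cH:5]1>>[CH2:10]1[N:9]=[CH:4][CH:5]=[N+:8]1[CH2-:7]`, sets the task. H7 is bonded to C7 in the reactant and to C10 in the product. C7-H7 breaks and C10-H7 forms. C7 and C10 are both bonded to N8, so the reacting atoms H7, C7, N8 and C10 close a ring of four at the saddle point. In the product, `[CH2-:7][N+:8]1=[CH:5][CH:4]=[N:9][CH2:10]1`, C10 carries two hydrogens, N8 is drawn with a positive charge and C7 with a negative one. The ring bonds are redrawn as well: C4-N9 and C5-N8 rise to double bonds, and C5-C4 and N9-C10 drop to single bonds.

A sceptic wants to know where the hydrogen stands in the one picture that counts. How long are its two bonds there? The calculation gives 1.36 Å for C10-H7 and 1.66 Å for C7-H7 at the transition state. Lengths alone do not say what share of its change each bond has made, and a definition is needed here: bond orders are Wiberg bond orders in the IAO basis and charges are IAO charges, at B3LYP-D3(BJ)/def2-SVP on the data set's geometries. On which of the two is further along: at the transition state, C7-H7 and C10-H7 are about equally far along. In shares, C7-H7 stands at 60% of its change in bond order at the transition state, and C10-H7 stands at 56% of its change in bond order.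

Does the saddle point look like either side? By the calculation, the transition state is central.

Is the negative charge drawn on C7 in the product already visible? The calculation gives a charge of -0.28 e on C7 in the reactant as the data set optimised it. Beside it stands a charge of -0.40 e on C7 at the transition state.

Is the motion at the saddle point that of a hydrogen? The calculation finds a single imaginary frequency of 1544i cm-1.

Only now the energies, and what has to be known is how they are counted: what follows is enthalpy at B97-D3/def2-mSVP in the gas phase wherever nothing else is named, with each barrier counted from the reactant as the data set optimised it. The energies at B97-D3/def2-mSVP are those of the data set of Grambow, Pattanaik and Green; the set checked that the motion of the imaginary mode fits the bonds that change and reports no path followed down from the saddle point; bond orders, charges and any energy named at B3LYP-D3(BJ)/def2-SVP are ours, on the data set's geometries. How high is the climb? The calculation gives a barrier of 86.8 kcal/mol in enthalpy at B97-D3/def2-mSVP in the gas phase (above the reactant as the data set optimised it). How do the two sides compare? The calculation gives a reaction energy of 36.9 kcal/mol in enthalpy at B97-D3/def2-mSVP in the gas phase (between the two sides as the data set optimised them). What guards the way back? For the back reaction the calculation gives a reverse barrier of 50.0 kcal/mol in enthalpy at B97-D3/def2-mSVP in the gas phase (above the product as the data set optimised it).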